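Let us put the step on the board: `O=c1c([C@H](c2c(N)n(c(=O)n(c2=O)C)C)c2ccc(C(F)(F)F)cc2)[c:8]([O-:2])cc(o1)C.[CH3:5][Cl:9]>>c1(C)c[c:8]([O:2][CH3:5])c(c(o1)=O)[C@H](c1c(N)n(c(=O)n(c1=O)C)C)c1ccc(cc1)C(F)(F)F.[Cl-:9]`.

We begin with what the drawing gives us. The substrate carries a six-membered ring with one ring oxygen and a ring carbonyl. C8 belongs to that ring and bears O2, which has the formal negative charge. One ring neighbour of C8 bears only a hydrogen. The other ring neighbour carries a carbon with one hydrogen and two further rings. One of these rings is a phenyl ring with a trifluoromethyl group. The other is a six-membered ring with an amino group, two methylated nitrogens and two carbonyls. On the other side of the board, C5 is a methyl carbon with three hydrogens and Cl9.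

Which bonds change? O2-C5 forms and C5-Cl9 breaks. In kind, the step is a substitution of halide by an aryloxide.

What would one expect from these structures alone? The forecaster reasoned that the charge on O2 was spread into the lactone carbonyl. It thought that this made O2 a weak nucleophile for an oxyanion. The forecaster expected such an anion to behave like a carboxylate, with a saddle point above the separate molecules. The forecaster argued that joining two molecules at standard pressure would add a further cost in free energy. With so weak a nucleophile, the transition state should be fairly central to slightly late. The forecaster expected C5-Cl9 to be clearly stretched and O2-C5 to stay well above its final length.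

Now to the geometries. In the reactants we have a C5-Cl9 separation of 1.80 Å in the path's first minimum. The saddle point shows 1.87 Å for O2-C5 and 2.36 Å for C5-Cl9 at the saddle. In the product we find O2-C5 of length 1.43 Å at the path's product end. Take O2-C5: the blind forecast of 1.95 Å for O2-C5 at the saddle point came out 0.08 Å too long. The forecast of 2.17 Å for C5-Cl9 turned out 0.19 Å too short. Around C5 the computed structure has an angle O2-C5-Cl9 of 176° at the transition state.

How much bond is present at the transition state? GFN2-xTB yielded both the charges and the Wiberg bond orders. The two reacting bonds show a bond order of 0.49 for O2-C5 at the saddle point and a bond order of 0.39 for C5-Cl9. On the ring side of the oxygen we see a bond order of 1.26 for C8-O2.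

Which molecule gives electrons? The substrate has given up charge at the saddle point, and the chloromethane has taken up charge at the saddle point.

How high is the saddle point?

The origin of energies and geometries is a neural network potential named OrbMol v2. Gas-phase free energy (low modes treated after Grimme, 1 atm and 298 K) is meant, measured from the separate molecules, where nothing else is named. The climb comes out as a barrier of 28.3 kcal/mol. The blind forecast of 21.0 kcal/mol for the barrier ended up 7.3 kcal/mol too low. The barrier comes from one initial conformer.

And where does the step finish? The computation returns a reaction energy of 29.1 kcal/mol between the isolated, relaxed molecules of the two sides. The potential imitates ωB97M-V with def2-TZVPD.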